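`CC(=O)/[CH:4]=[CH:8]/[CH:5]=[CH2:2].COC(=O)[CH:7]=[O:9]`

Six atoms make up the ring in which the bonds change: C4, C8, C5 and C2 from one molecule, C7 and O9 from the other, and the transition state that closes this ring is endo. The four carbons belong to the diene `CC(=O)/[CH:4]=[CH:8]/[CH:5]=[CH2:2]`, an open chain. C2 is its methylene end, bonded to C5 and bearing two hydrogens. C5 and C8 each carry one hydrogen. C4, the opposite end of the diene, carries one hydrogen and an acetyl group, whose carbonyl carbon is bonded directly to C4. As drawn, the acetyl group and C5 lie trans across the double bond at C4. The second molecule is the aldehyde `COC(=O)[CH:7]=[O:9]`, methyl glyoxylate. C7 is its aldehyde carbon, double-bonded to O9, and it bears one hydrogen and a methyl ester group. Two bonds form: C4-C7 forms between the acetyl-bearing end of the diene and the aldehyde carbon, and C2-O9 forms between the methylene end and the aldehyde oxygen. C8-C5 rises to a double bond. C4-C8 drops to a single bond, C5-C2 drops to a single bond, and C7-O9 drops to a single bond. The product `COC(=O)[C@@H:7]1[C@H:4](C(C)=O)[CH:8]=[CH:5][CH2:2][O:9]1` is a six-membered ring containing one oxygen atom, O9, which stands between C7 and C2. C7, now bonded to O9 and C4, bears the methyl ester group and one hydrogen. C4, bonded to C7 and C8, bears the acetyl group and one hydrogen, so the two substituted carbons are neighbours in the ring. C2 is a ring methylene bonded to O9 and C5, and C8 and C5 are the two alkene carbons of the ring, each with one hydrogen. C7 and C4 are both stereocentres, each drawn with a defined configuration in the product.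

A card of this reaction's class is counted over 33 reactions that we have computed ourselves, each with a path that joins its two ends; each is, as drawn, a hetero-Diels-Alder reaction of a diene with a heterodienophile; all of them are computed here along the path that takes the endo approach, and pair butadiene or a 1-substituted open-chain diene with an aliphatic aldehyde. Energies are electronic energies at ωB97M-V/def2-TZVP//B3LYP-D3(BJ)/def2-SVP in the gas phase; a barrier counts from the separated molecules. The card's median barrier is 26.2 kcal/mol, and eight of ten of its barriers lie between 22.6 kcal/mol and 29.4 kcal/mol. The card's test on itself: each member is left out in turn and given the median of the others; the mean absolute error is 2.4 kcal/mol, and 55% of the estimates lie within two kcal/mol. This reaction's own estimate, made without it, is 26.4 kcal/mol. Calculated, the barrier is 18.6 kcal/mol. Among the card's barriers this one lies under the lower end of the span that holds eight of ten. The estimate missed by 7.8 kcal/mol, too high; that is larger than the card's mean error of 2.4 kcal/mol. At the saddle point, for C4-C7 the card's middle eight tenths run from 1.99 Å to 2.15 Å, the card's estimate is 2.06 Å, the calculated length 2.13 Å; for C2-O9 the card's middle eight tenths run from 1.87 Å to 2.05 Å, the card's estimate is 1.98 Å, the calculated length 1.91 Å. Judged by how far the bond changes have come, the transition state is central.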